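In `CCO[C:5]([N:6](C)[CH2:7][CH:2]=[CH2:3])=[CH2:9]` the nitrogen N6 carries three carbon groups: a methyl group, the allyl chain that runs C7, C2, C3, and the carbon C5. C5 also holds an ethoxy group and a double bond to the terminal methylene C9. The two ends of the reacting chain, C9 and C3, are both unsubstituted methylene carbons.

Which bonds must change to reach `CCO/[C:5](=[N:6]\C)[CH2:9][CH2:3][CH:2]=[CH2:7]`? C9-C3 forms and N6-C7 breaks. C5-N6 rises to a double bond, and so does C7-C2. C9-C5 drops to a single bond, and so does C2-C3. The ethoxy group stays on C5 and the methyl group stays on N6.

What shape do the reacting atoms take at the saddle point? There they form a ring of six atoms, C9, C5, N6, C7, C2 and C3, and the calculation finds it as a boat. This geometry, like the minima on both sides, was optimised at B3LYP-D3(BJ)/def2-SVP in the gas phase; each other level is a single point on those geometries.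

How high is the barrier, and how does the number differ among these levels? One convention comes before any energy: unless something else is named, an energy here is an electronic energy at B3LYP-D3(BJ)/def2-SVP in the gas phase, and a barrier is counted from the reactant at its lowest located minimum.

As for the barriers, keeping the structures of the saddle point and of the minima on both sides as B3LYP-D3(BJ)/def2-SVP gave them, the barrier in electronic energy above the reactant at its lowest located minimum in the gas phase is 35.1 kcal/mol at B3LYP-D3(BJ)/def2-SVP, 39.7 kcal/mol at M06-2X/def2-TZVP, 35.8 kcal/mol at PBE0-D3(BJ)/def2-TZVP, 39.9 kcal/mol at ωB97M-V/def2-TZVP and 39.8 kcal/mol at ωB97X-D/6-311+G(d,p).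

What does the step release? At the geometry's own level the product side comes with a reaction energy of -9.7 kcal/mol in electronic energy between the separate, relaxed molecules of the two sides at B3LYP-D3(BJ)/def2-SVP in the gas phase. For the next level the result is a reaction energy of -10.0 kcal/mol in electronic energy between the separate, relaxed molecules of the two sides at M06-2X/def2-TZVP//B3LYP-D3(BJ)/def2-SVP in the gas phase. Then comes a reaction energy of -11.2 kcal/mol in electronic energy between the separate, relaxed molecules of the two sides at PBE0-D3(BJ)/def2-TZVP//B3LYP-D3(BJ)/def2-SVP in the gas phase. The remaining two levels give a reaction energy of -11.4 kcal/mol in electronic energy between the separate, relaxed molecules of the two sides at ωB97M-V/def2-TZVP//B3LYP-D3(BJ)/def2-SVP in the gas phase and a reaction energy of -11.6 kcal/mol in electronic energy between the separate, relaxed molecules of the two sides at ωB97X-D/6-311+G(d,p)//B3LYP-D3(BJ)/def2-SVP in the gas phase.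

Which way, and by how much, does each barrier differ from that of the geometry's own level? Set against B3LYP-D3(BJ)/def2-SVP, M06-2X/def2-TZVP//B3LYP-D3(BJ)/def2-SVP raises the barrier, counted from the reactant at its lowest located minimum, by 4.6 kcal/mol, both in electronic energy in the gas phase. Set against B3LYP-D3(BJ)/def2-SVP, PBE0-D3(BJ)/def2-TZVP//B3LYP-D3(BJ)/def2-SVP moves the barrier, counted from the reactant at its lowest located minimum, by 0.7 kcal/mol, which counts as about the same, both in electronic energy in the gas phase. Set against B3LYP-D3(BJ)/def2-SVP, ωB97M-V/def2-TZVP//B3LYP-D3(BJ)/def2-SVP raises the barrier, counted from the reactant at its lowest located minimum, by 4.9 kcal/mol, both in electronic energy in the gas phase. Set against B3LYP-D3(BJ)/def2-SVP, ωB97X-D/6-311+G(d,p)//B3LYP-D3(BJ)/def2-SVP raises the barrier, counted from the reactant at its lowest located minimum, by 4.7 kcal/mol, both in electronic energy in the gas phase.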